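Trust nothing that is not drawn. At the reactant end of the path stand two separate molecules, the azide `C[N:8]=[N+:3]=[N-:6]` and the alkyne `CCOC[C:5]#[CH:4]`. Check what each atom carries. In the azide, N8 bears the methyl group and is joined by a double bond to N3; N3 carries the formal positive charge and is joined by a double bond to N6, which carries the formal negative charge. In the alkyne, C4 bears a hydrogen, C5 bears the methylene group of the ethoxymethyl chain, and a triple bond joins these two carbons. N8 and C4 share no bond here, and N6 and C5 share none.

The drawing states where these atoms are to end up: `C[N:8]=[N+:3]=[N-:6].CCOC[C:5]#[CH:4]>>CCOC[c:5]1[n:6][n:3][n:8](C)[cH:4]1`. Read the ring of the product atom by atom: C5 is bonded to N6, N6 to N3, N3 to N8, N8 to C4, and C4 back to C5. The methyl group stays on N8 and the chain stays on C5. Two bonds must form, N8-C4 and N6-C5. The step drawn here, read from left to right, is a 1,3-dipolar cycloaddition of an azide to an alkyne.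

A drawing shows two ends and nothing between them, so the rest has to come from numbers. Energies are given in electronic energy at B3LYP-D3(BJ)/def2-SVP in the gas phase and a barrier is counted from the complex of the two partners, unless something else is named. By bond order is meant the Wiberg bond order in the IAO basis.

What distances separate the two pairs of atoms that have to bond, at the start of the stretch? The point at 2% of the stretch of the path in which the bonds change has an electronic energy at B3LYP-D3(BJ)/def2-SVP in the gas phase of 12.0 kcal/mol above the complex of the two partners, with 2.46 Å for N8-C4 (bond order 0.08), 2.55 Å for N6-C5 (0.07). The atoms to watch remain N8, C4, N6 and C5.

Where does the transition state lie? The transition state comes at 30% of the stretch of the path in which the bonds change. How high is it? The calculation finds a barrier of 17.9 kcal/mol at B3LYP-D3(BJ)/def2-SVP in the gas phase, in electronic energy, above the complex of the two partners. Beside it stands a barrier of 22.0 kcal/mol at ωB97M-V/def2-TZVP//B3LYP-D3(BJ)/def2-SVP in the gas phase, in electronic energy, above the complex of the two partners. How far have the bond changes come there? Judged by how far the bond changes have come at the transition state, 22% on average (under 40% early, over 60% late), the transition state is early; the per cent of the stretch says where it lies on the way, which is another measure. Is either new bond in front at that saddle point? At the transition state, N8-C4 and N6-C5 are about equally far along.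

One saddle point is a single snapshot, though. Does N8-C4 change in advance of N6-C5 along the path, or the reverse? Along the path N8-C4 and N6-C5 change together. The path runs in one stage. At which place in the stretch does each of them reach its midway mark? N8-C4 is half changed at 55% of the stretch of the path in which the bonds change, and N6-C5 is half changed at 56% of that stretch.

And what of N8 and C4, N6 and C5, further along? The point at 74% of the stretch of the path in which the bonds change has an electronic energy at B3LYP-D3(BJ)/def2-SVP in the gas phase of 18.0 kcal/mol below the complex of the two partners, with 1.69 Å for N8-C4 (bond order 0.91), 1.68 Å for N6-C5 (0.94). The point at 74% of that stretch is not the path's end: its energy stands 53.9 kcal/mol above the minimum at the product end of the path. The step as a whole carries a -71.9 kcal/mol reaction energy at B3LYP-D3(BJ)/def2-SVP in the gas phase, in electronic energy, between the minima at the two ends of the path.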